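`C[C:7]1(C)[C:4](c2ccc(Br)cc2)=[CH:2][CH2:5][S:8]1(=O)=O`

The bonds that have to break are C7-S8 and C5-S8, in `C[C:7]1(C)[C:4](c2ccc(Br)cc2)=[CH:2][CH2:5][S:8]1(=O)=O>>C[C:7](C)=[C:4](c1ccc(Br)cc1)[CH:2]=[CH2:5].O=[S:8]=O`. Both end at S8, which departs with its two oxygens. C7 carries two methyl groups, and C4 carries the bromophenyl ring. The ring of the reactant has five atoms, one of them sulfur. Within the carbon chain that stays behind, C7-C4 rises to a double bond, C2-C5 rises to a double bond, and C4-C2 drops to a single bond.

The step drawn here, read from left to right, is a cheletropic loss of sulfur dioxide from a 3-sulfolene to a diene.

How high is the saddle point of this step, and which choices move the figure quoted for it?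

What follows is electronic energy at ωB97M-V/def2-TZVP on geometries from B3LYP-D3(BJ)/def2-SVP in the gas phase, with each barrier counted from the minimum at the reactant end of the path, wherever nothing else is named. The calculation places this saddle point at a barrier of 35.3 kcal/mol in electronic energy above the minimum at the reactant end of the path at ωB97M-V/def2-TZVP//B3LYP-D3(BJ)/def2-SVP in the gas phase.

What becomes of that figure when bare electronic energy gives way to other kinds of energy? Zero-point energy brings the step to a barrier of 33.2 kcal/mol in electronic energy with zero-point energy above the minimum at the reactant end of the path at ωB97M-V/def2-TZVP//B3LYP-D3(BJ)/def2-SVP in the gas phase. The enthalpy of activation is the difference in enthalpy between the transition state and the reactant, the heat taken up at constant pressure on the way to the saddle point. For this step, the next entry is a barrier of 33.6 kcal/mol in enthalpy above the minimum at the reactant end of the path at ωB97M-V/def2-TZVP//B3LYP-D3(BJ)/def2-SVP in the gas phase.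

Where does free energy stand, and do its standard state and its low modes matter? The harmonic treatment yields a barrier of 32.3 kcal/mol in free energy (harmonic, 1 atm) above the minimum at the reactant end of the path at ωB97M-V/def2-TZVP//B3LYP-D3(BJ)/def2-SVP in the gas phase. Its counterpart on the other standard state is a barrier of 32.3 kcal/mol in free energy (harmonic, 1 M) above the minimum at the reactant end of the path at ωB97M-V/def2-TZVP//B3LYP-D3(BJ)/def2-SVP in the gas phase. Treating the low modes apart yields a barrier of 32.5 kcal/mol in free energy (low modes after Grimme, 1 atm) above the minimum at the reactant end of the path at ωB97M-V/def2-TZVP//B3LYP-D3(BJ)/def2-SVP in the gas phase. On the other standard state, that treatment yields a barrier of 32.5 kcal/mol in free energy (low modes after Grimme, 1 M) above the minimum at the reactant end of the path at ωB97M-V/def2-TZVP//B3LYP-D3(BJ)/def2-SVP in the gas phase.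

And at the level that produced the geometries? There, going from electronic energy to electronic energy with zero-point energy at B3LYP-D3(BJ)/def2-SVP in the gas phase lowers the barrier, counted from the minimum at the reactant end of the path, by 2.1 kcal/mol. Likewise, going from electronic energy to enthalpy at B3LYP-D3(BJ)/def2-SVP in the gas phase lowers the barrier, counted from the minimum at the reactant end of the path, by 1.7 kcal/mol. For free energy, going from electronic energy to free energy (harmonic, 1 atm) at B3LYP-D3(BJ)/def2-SVP in the gas phase lowers the barrier, counted from the minimum at the reactant end of the path, by 3.0 kcal/mol. With the low modes treated apart, going from electronic energy to free energy (low modes after Grimme, 1 atm) at B3LYP-D3(BJ)/def2-SVP in the gas phase lowers the barrier, counted from the minimum at the reactant end of the path, by 2.8 kcal/mol.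

What do other levels of theory make of the same geometries? One set of structures, the saddle point and the minima on both sides as optimised at B3LYP-D3(BJ)/def2-SVP, gives a barrier in electronic energy above the minimum at the reactant end of the path in the gas phase of 21.7 kcal/mol at B3LYP-D3(BJ)/def2-SVP, 33.3 kcal/mol at M06-2X/def2-TZVP, 30.7 kcal/mol at ωB97X-D/def2-SVP and 35.3 kcal/mol at ωB97M-V/def2-TZVP.

How does each compare with the geometry's own level? For one of them, going from B3LYP-D3(BJ)/def2-SVP to M06-2X/def2-TZVP//B3LYP-D3(BJ)/def2-SVP, in electronic energy in the gas phase, raises the barrier, counted from the minimum at the reactant end of the path, by 11.6 kcal/mol. For another, going from B3LYP-D3(BJ)/def2-SVP to ωB97X-D/def2-SVP//B3LYP-D3(BJ)/def2-SVP, in electronic energy in the gas phase, raises the barrier, counted from the minimum at the reactant end of the path, by 9.0 kcal/mol.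

What does a continuum around the molecule do to the barrier? Three continuum treatments answer in turn. At B3LYP-D3(BJ)/def2-SVP, in electronic energy, a conductor-like polarizable continuum model of acetonitrile in place of the gas phase raises the barrier, counted from the minimum at the reactant end of the path, by 1.8 kcal/mol. At B3LYP-D3(BJ)/def2-SVP, in electronic energy, the SMD (solvation model based on density) continuum model of acetonitrile in place of the gas phase raises the barrier, counted from the minimum at the reactant end of the path, by 1.9 kcal/mol. At B3LYP-D3(BJ)/def2-SVP, in electronic energy, the SMD (solvation model based on density) continuum model of toluene in place of the gas phase moves the barrier, counted from the minimum at the reactant end of the path, by 0.9 kcal/mol: the two values count as about the same.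

Where does the step lead, once S8 has gone?

The step has a reaction energy that comes to 2.6 kcal/mol in electronic energy between the minima at the two ends of the path at B3LYP-D3(BJ)/def2-SVP in the gas phase.

The path shows a reaction energy that comes to 14.6 kcal/mol in electronic energy between the minima at the two ends of the path at ωB97M-V/def2-TZVP//B3LYP-D3(BJ)/def2-SVP in the gas phase.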